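Student: If a paper quotes a barrier for this fragmentation, how far does the number depend on the level that stands behind it?

Tutor: Begin with the ring of atoms in which the bonds change. In `[H]/[N:7]=[C:5](\C)[CH2:8][C:9](C)(C(=C)C)[OH:3]` trace the chain H3, O3, C9, C8, C5, N7. The hydroxyl hydrogen H3 stands at one end of it and the imine nitrogen N7 at the other. At the saddle point the reacting atoms form a ring of six atoms. Now read what has to happen around that ring. N7-H3 forms, O3-H3 breaks and C9-C8 breaks. C9-O3 rises to a double bond, C5-C8 rises to a double bond, and C5-N7 drops to a single bond. The molecule comes apart into two: the enamine `C=C(C)N`, which carries H3 on its nitrogen, and the enone `C=C(C)C(C)=O`.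

The drawn structures tell us which bonds change; they are silent on the cost. How high is the climb to the saddle point? And what does the same climb cost when other levels evaluate the same optimised structures? For that we need a convention: energies are given in electronic energy at B3LYP-D3(BJ)/def2-SVP in the gas phase, unless something else is named, and a barrier is counted from the minimum at the reactant end of the path.

The saddle point and both minima were optimised at B3LYP-D3(BJ)/def2-SVP, and there the calculation finds a 23.6 kcal/mol barrier in electronic energy above the minimum at the reactant end of the path at B3LYP-D3(BJ)/def2-SVP in the gas phase. The two ends of the path are separated by a 5.2 kcal/mol reaction energy in electronic energy between the minima at the two ends of the path at B3LYP-D3(BJ)/def2-SVP in the gas phase.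

Every other level is a single point on those structures. Take the nearest name to begin with, the one written without the dispersion term: in electronic energy in the gas phase, the change from B3LYP-D3(BJ)/def2-SVP to B3LYP/def2-SVP//B3LYP-D3(BJ)/def2-SVP moves the barrier, counted from the minimum at the reactant end of the path, by 0.5 kcal/mol, which counts as about the same. Its reaction energy comes out as a 4.6 kcal/mol reaction energy in electronic energy between the minima at the two ends of the path at B3LYP/def2-SVP//B3LYP-D3(BJ)/def2-SVP in the gas phase.

Next in the series is M06-2X/def2-TZVP: in electronic energy in the gas phase, the change from B3LYP-D3(BJ)/def2-SVP to M06-2X/def2-TZVP//B3LYP-D3(BJ)/def2-SVP raises the barrier, counted from the minimum at the reactant end of the path, by 4.2 kcal/mol. For the products this level returns a 7.2 kcal/mol reaction energy in electronic energy between the minima at the two ends of the path at M06-2X/def2-TZVP//B3LYP-D3(BJ)/def2-SVP in the gas phase.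

Then comes ωB97M-V/def2-TZVP: in electronic energy in the gas phase, the change from B3LYP-D3(BJ)/def2-SVP to ωB97M-V/def2-TZVP//B3LYP-D3(BJ)/def2-SVP raises the barrier, counted from the minimum at the reactant end of the path, by 5.1 kcal/mol. Between the ends of the path it has an 8.2 kcal/mol reaction energy in electronic energy between the minima at the two ends of the path at ωB97M-V/def2-TZVP//B3LYP-D3(BJ)/def2-SVP in the gas phase.

So the reply to your question is a row of four values for one step: with the saddle point and the minima on both sides kept as optimised at B3LYP-D3(BJ)/def2-SVP, the barrier in electronic energy above the minimum at the reactant end of the path in the gas phase comes to 23.6 kcal/mol at B3LYP-D3(BJ)/def2-SVP, 24.2 kcal/mol at B3LYP/def2-SVP, 27.9 kcal/mol at M06-2X/def2-TZVP and 28.7 kcal/mol at ωB97M-V/def2-TZVP.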